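Start with what sits on the reacting atoms in this reaction: `Clc1ccc([C:6]2=[CH:4][C@H:8]3O[C@@H:9]2[CH:7]=[CH:5]3)cc1>>Clc1ccc(-[c:6]2[cH:4][cH:8]o[cH:9]2)cc1.[CH:5]#[CH:7]`. On the left you have a bicycle with a bridging oxygen, and C8 and C9 are its bridgeheads. Each bridgehead carries one hydrogen and the oxygen, and each has two carbon neighbours. What sits at C6? The para-chlorophenyl group, the one substituent other than hydrogen on any of the labelled carbons. C6 is bonded to C9 and double-bonded to C4. C4 carries a hydrogen and is bonded to C8. You can now see that the two bridgeheads have different neighbours: C9 stands next to the carbon with the aryl group, and C8 stands next to the carbon with a hydrogen. And the other carbon bridge? It consists of C7 and C5, joined by a double bond, with one hydrogen on each. C7 is attached to C9, and C5 is attached to C8.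

The step drawn here, read from left to right, is a retro-Diels-Alder loss of an alkyne from a 7-oxanorbornadiene to a furan.

Which bonds go? There are two of them: C8-C5 breaks, and C9-C7 breaks. These are the two links that hold the C7 and C5 bridge to the bridgeheads. What becomes of that bridge? The double bond C7-C5 ends as the triple bond of the alkyne, which carries the same two hydrogens. Now look at what remains. Count round the product ring and you find five members, one of them oxygen. Walk round it and you pass C6, C4, C8, the oxygen and C9. Draw that furan with alternating bonds and you can read off the rest. C8-C4 gains double-bond character, C6-C9 gains double-bond character, and C4-C6 drops to a single bond. Where is the aryl group now? It is still on C6, which is now a ring carbon of the furan, bonded to C4 and C9. The para-chlorophenyl group itself is drawn the same on both sides. The hydrogens on C4, C8 and C9 also stay where they were. The oxygen stays between C8 and C9, and C5 and C7 leave as the alkyne.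

At B3LYP-D3(BJ)/def2-SVP in the gas phase: electronic energies, counted from the minimum at the reactant end of the path; a bond's progress is the share made of its change in Wiberg bond order between the path's two ends.

37.0 kcal/mol is the barrier, +11.6 kcal/mol the reaction energy.

The saddle point has C8-C5 at 2.23 Å (bond order 0.36) and C9-C7 at 2.10 Å (bond order 0.42).

The 90 steps of its class, computed alike, have a median of 60% for how far the two breaking bonds have come at the saddle point, and eight of ten lie between 59% and 62%; here it is 60% on the mean: this step lies at that median.

Halved at the median of their reaction energies, +11.2 kcal/mol, these steps show a median of 60% at the saddle points of the less uphill half and of 61% in the other half: within a point of each other: in this class the two halves do not part; this step is of the more uphill half.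

Its class beside two others computed alike, in the order of their median reaction energies; each gives that median and the median of how far the bonds have come at the saddle points: a Diels-Alder reaction, 3,848 steps: -34.9 kcal/mol, 35%; a transfer of two hydrogens from formic acid to a carbonyl group, drawn as one step, 66 steps: -17.7 kcal/mol, 42%; this step's class, 90 steps: +11.2 kcal/mol, 60%.

In this step's class the bonds have come within 2 points of the class's median in eight of ten or more of the steps: so much to allow for on a next step of the class.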